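`O=[C:6]1[CH2:2][C@:5](c2ccc(Br)cc2)(C(F)(F)F)[O:3]1>>O=[C:6]=[CH2:2].FC(F)(F)[C:5](c1ccc(Br)cc1)=[O:3]`

`CC(=O)OC[C@:5]1(C(F)(F)F)[CH2:2][C:6](=O)[O:3]1>>CC(=O)OC[C:5](C(F)(F)F)=[O:3].O=[C:6]=[CH2:2]`

One class holds both reactions shown: taken from left to right as drawn, either one is a [2+2] cycloreversion of a beta-lactone to a ketene and a carbonyl compound.

The single change between the two structures lies on C5: the 4-bromophenyl member carries a 4-bromophenyl group there, the acetoxymethyl member an acetoxymethyl group. On the left-hand side of each reaction stands one molecule, a beta-lactone with a four-membered ring. That ring runs through C6, C2, C5 and O3, and C6 also bears a carbonyl oxygen outside the ring. On the right-hand side stand two molecules. One is ketene, the same molecule in both members, made up of C2, C6 and the carbonyl oxygen of C6. The other is a carbonyl compound built on C5 and O3, and this molecule carries the changed group. Two bonds break in both reactions, C2-C5 and O3-C6, and the ring is gone. C2-C6 rises to a double bond, and C5-O3 rises to a double bond. The changed group is bonded directly to C5, an atom whose bonds change, on the left-hand side and on the right-hand side alike. In the 4-bromophenyl member a ring carbon makes that attachment, and the bromine stands on the ring carbon opposite it. In the acetoxymethyl member a methylene carbon makes that attachment, and the ester function is bonded to C5 through that methylene.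

Neither the level nor the medium changes: each number is a reaction energy at B3LYP-D3(BJ)/def2-SVP in the gas phase; two reaction energies within 1.0 kcal/mol of each other are too close to call; otherwise the more negative one is named as the lower; either member's reaction energy is a difference between the separate, relaxed molecules of the two sides: right-hand side less left-hand side; the same structures, optimised at B3LYP-D3(BJ)/def2-SVP, are used for both kinds of energy, and the harmonic frequencies come from that level; in the free energies the temperature is 298.15 K and each molecule is an ideal gas at 1 atm; two product molecules have more free motion than the one reactant had, and only the free energy counts that gain of entropy.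

In electronic energy, 30.4 kcal/mol is computed as the reaction energy of the 4-bromophenyl member, 36.4 kcal/mol as that of the acetoxymethyl member; the two differ by 6.0 kcal/mol, with the 4-bromophenyl member the lower.

Taken in free energy, the reaction energy is 13.3 kcal/mol in the 4-bromophenyl member's case and 18.5 kcal/mol in the acetoxymethyl member's; the difference comes to 5.2 kcal/mol, and the lower value belongs to the 4-bromophenyl member.

The difference, the acetoxymethyl member's reaction energy less the 4-bromophenyl member's, is itself a reaction energy: that of a formal exchange, the acetoxymethyl member's reaction run forwards and the 4-bromophenyl member's run backwards.

The 4-bromophenyl member's reaction energy shifts by -17.1 kcal/mol between electronic energy and free energy; the acetoxymethyl member's shifts by -17.9 kcal/mol: the difference goes from +6.0 kcal/mol to +5.2 kcal/mol, a change of 0.8 kcal/mol.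

The count for this class covers 170 pairs built from 138 reactions: a reaction energy shifts by 17.6 kcal/mol in the median, a difference by 0.6 kcal/mol (sizes only); eight in ten differences change by 1.1 kcal/mol at most; a lower member is named in electronic energy in 136 pairs; in free energy that member stays lower in 124, gives way in none, and the call is too close in 12; the pairs counted for the class include this pair.

Looking ahead to the next pair of this class, the difference in electronic energy is kept as the estimate in free energy, with 1.1 kcal/mol either way covering eight cases out of ten; the ranking is kept in 124 of 136 ranked pairs; for a single reaction energy the median shift is 17.6 kcal/mol: at least twice a difference's 0.6 kcal/mol; the counts compare one setting with the other and give no verdict on the harmonic treatment.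

Held against that rule, this pair's difference changes by 0.8 kcal/mol, within the rule's 1.1 kcal/mol; in electronic energy as in free energy, the lower reaction energy belongs to the 4-bromophenyl member.

How often such an estimate holds was counted on some computed cases of the class; for further cases it may hold less often.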